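`O=[S@@:5]1[CH2:3][C:7](c2ccc(F)cc2)=[CH:8][CH2:2][O:1]1`

The bonds that have to be broken and rebuilt run through C3, S5, C2 and O1, and the drawn reaction names their atoms: `O=[S@@:5]1[CH2:3][C:7](c2ccc(F)cc2)=[CH:8][CH2:2][O:1]1>>O=[S:5]=[O:1].Fc1ccc([C:7](=[CH2:3])[CH:8]=[CH2:2])cc1`. As drawn, from left to right, this step is a retro-hetero-Diels-Alder loss of sulfur dioxide from a sultine to a diene.

On the left stands the sultine `O=[S@@:5]1[CH2:3][C:7](c2ccc(F)cc2)=[CH:8][CH2:2][O:1]1`, one neutral molecule whose six-membered ring runs from S5 through C3, C7, C8, C2 and O1 back to S5. S5 is a stereocentre, bonded to C3 and O1 in the ring and carrying an exocyclic oxygen by a double bond. C3 and C2 each carry two hydrogens, C8 carries one, and C7 carries a para-fluorophenyl group. On the right stand two separate molecules. One is sulfur dioxide, `O=[S:5]=[O:1]`, in which S5 holds O1 and the exocyclic oxygen. The other is the diene `[CH2:2]=[CH:8][C:7](=[CH2:3])c1ccc(F)cc1`, an open chain of C3, C7, C8 and C2 with a methylene end at C3 and another at C2. C3-S5 breaks, which takes C3 off sulfur, and C2-O1 breaks, which leaves O1 bonded to S5 alone. O1-S5 rises to a double bond. C3-C7 rises to a double bond, C8-C2 rises to a double bond, and C7-C8 drops to a single bond. The stereocentre at S5 is gone on the product side, where S5 carries two oxygens and nothing else.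

The geometries come from B3LYP-D3(BJ)/def2-SVP and stay the same at both levels; the comparison is of electronic energies in the gas phase; a reaction energy is the difference between the separate, relaxed molecules of the two sides. From B3LYP-D3(BJ)/def2-SVP to ωB97M-V/def2-TZVP this step's reaction energy goes from 16.4 kcal/mol to 9.8 kcal/mol: the reaction energy shifts by -6.6 kcal/mol. For this class (326 counted steps), the median shift is -5.8 kcal/mol and eight of ten fall between -6.9 kcal/mol and -4.1 kcal/mol; this step, one of those counted, lies inside that span. On a further step of the class, the class's rule gives its reaction energy at ωB97M-V/def2-TZVP as the one at B3LYP-D3(BJ)/def2-SVP less 5.8 kcal/mol, allowing 1.7 kcal/mol, that span's farthest reach from its median; such a margin covers the move from one level to the other and says nothing of the error left at the second. Applied to this step, the rule turns 16.4 kcal/mol into 10.6 kcal/mol (less 5.8 kcal/mol), where ωB97M-V/def2-TZVP gives 9.8 kcal/mol; 0.8 kcal/mol apart, inside the margin.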